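`CC[C@@H:9](C1CCC1)[C:1](=O)[N:6]=[N+:5]=[N-:7]`

Three bonds have to be made or broken in this step, C9-N6, C9-C1 and N6-N5, and the reaction as drawn is `CC[C@@H:9](C1CCC1)[C:1](=O)[N:6]=[N+:5]=[N-:7]>>CC[C@@H:9](C1CCC1)[N:6]=[C:1]=O.[N:5]#[N:7]`. As drawn, from left to right, this step is a Curtius rearrangement. On the left stands one molecule, an acyl azide. Its carbonyl carbon C1 carries a doubly bonded oxygen and has two singly bonded neighbours, C9 and N6. N6 is the inner end of the azide chain N6, N5, N7, in which N5 bears a formal positive charge and N7 a formal negative charge. C9 is a stereocentre and carries a hydrogen, an ethyl group and a cyclobutyl group, whose ring has four carbons. On the right stand two molecules, an isocyanate and dinitrogen. C9-N6 is the new bond of the isocyanate, and C9-C1 is lost: C9 passes from C1 to N6. N6-N5 breaks, which separates N5 and N7 from the organic fragment as dinitrogen, a neutral molecule with the triple bond N5-N7. C1-N6 rises to a double bond, and C1 in the isocyanate has two double bonds, one to N6 and one to its oxygen. The isocyanate carries no formal charge. All energies are electronic energies in the gas phase; the geometries come from B3LYP-D3(BJ)/def2-SVP and stay the same at both levels; each reaction energy is taken between the separate, relaxed molecules of the two sides. The reaction energy of this step is -48.6 kcal/mol at B3LYP/def2-SVP, -45.3 kcal/mol at B3LYP-D3(BJ)/def2-SVP; that is a shift of +3.3 kcal/mol. Within the class, over 224 counted steps, the shift has its median at +3.2 kcal/mol; +2.4 kcal/mol to +3.8 kcal/mol holds eight of ten; this step is among those counted and lies inside that span. For a further step of this class, add 3.2 kcal/mol to its reaction energy at B3LYP/def2-SVP to estimate the one at B3LYP-D3(BJ)/def2-SVP, allowing 0.8 kcal/mol, that span's farthest reach from its median; what the margin covers is the shift's spread among the counted steps, not the error of either level. For this step the rule yields -48.6 kcal/mol plus 3.2 kcal/mol, that is -45.4 kcal/mol; the calculation at B3LYP-D3(BJ)/def2-SVP has -45.3 kcal/mol; the two values lie 0.1 kcal/mol apart, inside the margin. On the same geometries the more reliable ωB97M-V/def2-TZVP gives this step a reaction energy of -54.3 kcal/mol.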